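The forecaster had the structures in front of it and no number from any calculation: no energy, no length, no bond order. A sceptic begins by asking how much a drawing can offer.

The step as drawn is `CC[C@@:9]1(c2cc(F)cc(F)c2)[CH2:5][C:8](=O)[O:6]1>>CC[C:9](c1cc(F)cc(F)c1)=[O:6].O=[C:8]=[CH2:5]`. The step drawn here, read from left to right, is a [2+2] cycloreversion of a beta-lactone to a ketene and a carbonyl compound.

On the left stands a four-membered ring made of C9, C5, C8 and O6. C9 carries an ethyl group and a difluorophenyl ring, with both fluorines meta to the point of attachment. C5 is a methylene group between C9 and C8. C8 bears a carbonyl oxygen outside the ring and is bonded to O6. On the right stand two separate molecules: C9 and O6 are now the carbonyl group of an aryl ketone, and C5 and C8 are the two carbons of the ketene. Two bonds must break, C5-C9 and O6-C8. C5-C8 rises to a double bond, and C9-O6 rises to a double bond as well. A drawing of the two ends says nothing on the height of the climb between them, nor on the structure at its top.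

The forecaster judged the step thermally demanding because two sigma bonds would be lost at once and the new pi bonds would form only as the fragments separated. It reasoned that electron deficiency at C9 would spread into the aryl ring and would draw help from the lone pairs of O6. It argued that negative character at C5 would be eased by the carbonyl group on C8. The forecaster expected both effects to extend C5-C9 far at the transition state. It thought the polar ester bond O6-C8 would be stretched only moderately. The forecaster concluded that these lengths would place the transition state centrally on the path.

Three things now have to be established: how high the top of the climb stands, how long the two breaking bonds are there, and where along the way the top falls.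

Energies come in first, and their terms have to be fixed. What follows is electronic energy at ωB97M-V/def2-TZVP on geometries from B3LYP-D3(BJ)/def2-SVP in the gas phase wherever nothing else is named, with each barrier counted from the reactant at its lowest located minimum. What separates the two ends of the step? The calculation assigns it a reaction energy of 27.8 kcal/mol in electronic energy between the separate, relaxed molecules of the two sides at ωB97M-V/def2-TZVP//B3LYP-D3(BJ)/def2-SVP in the gas phase.

Does the barrier depend on a surrounding medium? Going from the gas phase to the SMD (solvation model based on density) continuum model of acetonitrile at B3LYP-D3(BJ)/def2-SVP, in electronic energy, moves the barrier, counted from the reactant at its lowest located minimum, by 0.5 kcal/mol, which counts as about the same. Going from the gas phase to the SMD (solvation model based on density) continuum model of toluene at B3LYP-D3(BJ)/def2-SVP, in electronic energy, moves the barrier, counted from the reactant at its lowest located minimum, by 0.5 kcal/mol, which counts as about the same.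

How much of the barrier hangs on the method? Keeping the structures of the saddle point and of the minima on both sides as B3LYP-D3(BJ)/def2-SVP gave them, the barrier in electronic energy above the reactant at its lowest located minimum in the gas phase is 49.1 kcal/mol at B3LYP-D3(BJ)/def2-SVP, 55.1 kcal/mol at M06-2X/6-311+G(d,p), 54.5 kcal/mol at M06-2X/def2-TZVP, 56.4 kcal/mol at ωB97X-D/def2-TZVP and 55.7 kcal/mol at ωB97M-V/def2-TZVP. The blind forecast of 46.0 kcal/mol for the barrier in electronic energy above the reactant at its lowest located minimum at ωB97M-V/def2-TZVP//B3LYP-D3(BJ)/def2-SVP in the gas phase was 9.7 kcal/mol too low.

Is the top of the climb a proper saddle point? The optimised structure has a single imaginary frequency of 403i cm-1. Then the lengths, one bond at a time. For the bond between the ring carbons that carry the ethyl group and the methylene group, the calculation has a C5-C9 distance of 1.55 Å at the reactant end of the path and a C5-C9 distance of 2.41 Å at the transition state. The forecast of 2.15 Å for C5-C9 was 0.26 Å too short. The ring carbon-oxygen bond comes with an O6-C8 distance of 1.37 Å at the reactant end of the path and an O6-C8 distance of 1.64 Å at the transition state. The forecast of 1.75 Å for O6-C8 was 0.11 Å too long, which counts as a hit.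

Lengths alone leave open how much of each bond remains at the top. By bond order is meant the Wiberg bond order in the IAO basis, by charge the IAO charge, at B3LYP-D3(BJ)/def2-SVP. The breaking pair stands at C5-C9 with a bond order of 0.28 at the transition state and O6-C8 with a bond order of 0.58. The other pair stands at C5-C8 with a bond order of 1.37 and C9-O6 with a bond order of 1.29. C5-C9 has covered 71% of the way to its product bond order, and O6-C8 has covered 44% of the way to its product bond order. At the transition state, C5-C9 is further along than O6-C8. On average the two breaking bonds stand at 58% of their change in bond order at the transition state. The motion at the saddle point can be asked about too. Of the stretching of the two breaking bonds in the imaginary mode, C5-C9 makes up 39%. As one figure for the two bonds, the calculation has a synchronicity of 0.77 at the transition state. Is the path interrupted anywhere? Along the path the bonds change in one stage.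

And the place of the saddle point on the way from ring to fragments? The blind forecast that the transition state would be central holds: the saddle point is central.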